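Look at the reacting atoms in `C[C:9](C)=[S+:6][O-:4].C1CC1[C:1]#[CH:2]>>C[C:9]1(C)[S:6][O:4][C:1](C2CC2)=[CH:2]1` and read off what sits on them: C9 carries two methyl groups, C1 carries a cyclopropyl ring, and C2 carries one hydrogen. The step drawn here, read from left to right, is a 1,3-dipolar cycloaddition of a sulfine (a thiocarbonyl oxide) to an alkyne. What are the two molecules on the left? One is the sulfine, where C9 is doubly bonded to S6, and S6 is bonded to O4, with a positive formal charge on S6 and a negative one on O4. The other is the alkyne, whose triple bond joins C1 and C2. And what do you find on the right? You find one molecule, a five-membered ring of one sulfur, one oxygen and three carbons, and it carries no formal charges. Walk round that ring once: C9, S6, O4, C1, C2, and back to C9. Which bonds are new? Two bonds form, C9-C2 and O4-C1. Which are gone? None of the drawn bonds breaks. C9-S6 drops to a single bond. C2-C1, a triple bond on the left, is a double bond on the right. C9 has four single bonds in the product: to S6, to C2 and to its two methyl carbons.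

One set of geometries, optimised at B3LYP-D3(BJ)/def2-SVP, serves both levels; electronic energies in the gas phase are used throughout; reaction energies are differences between the separate, relaxed molecules of the two sides. The reaction energy of this step is -59.3 kcal/mol at B3LYP-D3(BJ)/def2-SVP, -48.8 kcal/mol at ωB97M-V/def2-TZVP; the shift is +10.5 kcal/mol. Over 679 counted steps of this class, shifts run from +9.0 kcal/mol to +13.7 kcal/mol in eight cases of ten, with a median of +11.6 kcal/mol; this step is among those counted and lies inside that span. Given a further step of the class, add 11.6 kcal/mol to its reaction energy at B3LYP-D3(BJ)/def2-SVP to estimate the one at ωB97M-V/def2-TZVP, usually to within 2.6 kcal/mol, as far as that span reaches from the median; that margin is on the change of level alone. This step by the rule: -59.3 kcal/mol plus 11.6 kcal/mol comes to -47.7 kcal/mol; at ωB97M-V/def2-TZVP the calculation gives -48.8 kcal/mol; the difference, 1.1 kcal/mol, is inside the margin.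

How often such an estimate holds was counted on some computed cases of the class; for further cases it may hold less often.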